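`CC(C)(c1cccc(Cl)c1)[C:6]#[CH:3].C[S:8][OH:2]>>CC(C)(c1cccc(Cl)c1)/[CH:6]=[CH:3]/[S@:8](C)=[O:2]`

`COC(=O)OC(C)(C)[C:6]#[CH:3].C[S:8][OH:2]>>COC(=O)OC(C)(C)/[CH:6]=[CH:3]/[S@:8](C)=[O:2]`

As drawn, from left to right, either reaction is a syn addition of a sulfenic acid to an alkyne over five centres, giving the vinyl sulfoxide.

The 3-chlorophenyl member and the methoxycarbonyloxy member share their reacting atoms: a terminal alkyne, with C3 as its end carbon and C6 as its inner carbon, meets a sulfenic acid in which S8 carries a methyl group and O2, and O2 carries H2. In both reactions C6-H2 forms, C3-S8 forms and O2-H2 breaks. C6-C3 is a triple bond in the alkyne and a double bond in the product. O2 stays on S8 and ends as the sulfoxide oxygen, with S8-O2 going from a single to a double bond as drawn. In both alkynes C6 is bonded to a carbon that bears two methyl groups and one further substituent, and that substituent is the one change between the reactions. In the 3-chlorophenyl member it is a benzene ring joined through carbon, with chlorine meta to the point of attachment. In the methoxycarbonyloxy member it is a carbonate unit joined through oxygen, whose carbonyl carbon also bears a methoxy group. The changed group sits on the carbon next to C6, and none of its own atoms belongs to a bond that forms or breaks. The products are vinyl sulfoxides: C3 carries S8 with its methyl group and O2, and C6 carries the former H2 and the carbon with the changed group. As drawn, S8 and that carbon lie on opposite sides of the double bond.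

Each structure is the one optimised in the gas phase, and the solvent model is laid on it by a single point; the zero of both barriers is the separated molecules; a gap is called only where it is larger than 1.0 kcal/mol; the numbers compared are electronic energies at B3LYP-D3(BJ)/def2-SVP.

In the gas phase the calculation gives 8.5 kcal/mol for the 3-chlorophenyl member and 3.8 kcal/mol for the methoxycarbonyloxy member; between the two lies a gap of 4.7 kcal/mol, the methoxycarbonyloxy member being the lower.

For the 3-chlorophenyl member the barrier in a conductor-like polarizable continuum model of acetonitrile is 11.3 kcal/mol, for the methoxycarbonyloxy member it is 7.7 kcal/mol, a gap of 3.6 kcal/mol with the methoxycarbonyloxy member as the lower.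

The change from the gas phase to the conductor-like model of acetonitrile moves the 3-chlorophenyl member's barrier by +2.8 kcal/mol and the methoxycarbonyloxy member's by +3.9 kcal/mol; the gap, the methoxycarbonyloxy member's barrier less the 3-chlorophenyl member's, goes from -4.7 kcal/mol to -3.6 kcal/mol: a move of 1.1 kcal/mol.

Among 212 counted pairs that 169 reactions of the class form, 2.8 kcal/mol is the median size of a barrier's move and 0.3 kcal/mol that of a gap's; eight of ten gaps move by 0.8 kcal/mol or less; among the 99 pairs with a called gap in the gas phase the order is the same in the conductor-like model of acetonitrile for 84, the other way round for none and too close to call for 15; this pair is one of those counted.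

Where a further pair of the class comes in, the gap in the conductor-like model of acetonitrile is estimated as the gap in the gas phase, plus or minus 0.8 kcal/mol in eight cases of ten; against a gap's 0.3 kcal/mol, a barrier's own median move is 2.8 kcal/mol: twice as much or more; what is counted is how the change of medium carries through a pair, not the error of the continuum model.

This pair's gap moves by 1.1 kcal/mol, beyond the 0.8 kcal/mol that eight of ten keep; the pair's order holds: the methoxycarbonyloxy member has the lower barrier in the gas phase and in the conductor-like model of acetonitrile.

How often such an estimate holds was counted on some computed cases of the class; for further cases it may hold less often.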